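How close can a forecast made from the drawn structures alone come to the calculated barrier and bond lengths here?

Begin with what the forecaster had in front of it. It could see the structures, the bonds that change, the level, the medium and the question asked, and it could see no number from the calculation. The reaction as drawn is `c1c([C@@H]2N(C(C)=O)N=C(C2)c2ccc(cc2)Br)[c:6]([O-:2])c(Br)cc1Br.[CH3:3][Br:8]>>Brc1cc([c:6](c([C@H]2CC(=NN2C(=O)C)c2ccc(Br)cc2)c1)[O:2][CH3:3])Br.[Br-:8]`.

Read the left side first. In the reactants O2 carries the negative charge and is bonded to C6 of a benzene ring with two bromine atoms. The substrate also holds a five-membered ring with two adjacent nitrogen atoms, and one of those nitrogen atoms bears an acetyl group. In the products O2-C3 has formed, C3-Br8 has broken and Br8 is a bromide ion.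

The change drawn is a substitution of halide by an aryloxide.

The forecaster reasoned that the charge on O2 would spread into the ring. It reasoned that the bromine atoms on that ring would pull further density away. The forecaster concluded that O2 should be a poor nucleophile. It expected the barrier to lie above that of an alkoxide. The forecaster reasoned that such a weak nucleophile should give a balanced or slightly late transition state. It pictured both bonds as stretched there, with O2-C3 beyond its length in the product and C3-Br8 beyond its length in bromomethane.

Now we can put the structures beside the calculation.

A neural network potential named OrbMol v2 produced both energies and geometries.

Turning to the energy, counting starts at the complex of both partners, in gas-phase free energy (298 K, 1 atm, low modes treated after Grimme), save where noted. How high is this step? The calculation arrives at a barrier that comes to 17.4 kcal/mol. The path was traced from a single initial conformer.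

The blind forecast of 19.0 kcal/mol for the barrier lies 1.6 kcal/mol over the calculated value.

Next comes the saddle point itself. GFN2-xTB provided both the charges and the Wiberg bond orders. Which way has charge moved between the two reacting molecules? The substrate has given up charge at the transition state, and the bromomethane has taken up charge at the transition state.

What do the bonds look like in that same picture? The saddle point carries a bond order of 0.31 for O2-C3 at the transition state, along with a bond order of 0.59 for C3-Br8. By these bond orders, the transition state lies earlier than the balanced or slightly late one that the forecaster expected. The bond joining the oxygen to its ring has a bond order of 1.33 for C6-O2.

Now the lengths, one bond at a time. The new bond in the product shows an O2-C3 separation of 1.44 Å at the path's end, and the saddle point has an O2-C3 separation of 2.01 Å at the saddle point.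

The forecast of 2.02 Å for O2-C3 is 0.01 Å longer than the calculated value.

The bond to bromine remains. The reactant side has C3-Br8 at 1.96 Å at the reactant end of the path, and the saddle point has a C3-Br8 length of 2.39 Å at the saddle point.

The forecast of 2.38 Å for C3-Br8 is 0.01 Å shorter than the calculated value. The potential was built to copy ωB97M-V with def2-TZVPD.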